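Which bonds have to be made and broken in `C[CH2:9][CH2:2][O:6]C(N)=O>>NC(=O)[O+:6]=[CH-:2].C[CH3:9]`? Sorted by what happens to the bonds, this step stands with steps that start from one molecule, from two public data sets, recomputed at one level, in which likewise a carbon-hydrogen bond forms, a carbon-carbon bond breaks, a carbon-hydrogen bond breaks and a carbon-oxygen single bond becomes a double bond. The sorting looks at the changing bonds and at which of them share an atom, at nothing beyond in the molecule; the members hold up to 10 non-hydrogen atoms. Now put the labels on it, and you have one bond to make and two to break: C9-H2 forms, C2-H2 breaks and C9-C2 breaks. What do you have on the left of the arrow? The molecule is propyl carbamate, a chain of three carbons joined through an oxygen to a carbamate group. Walk along the chain and you meet a methyl group, then C9, a methylene carbon, then C2, a second methylene carbon. C2 carries H2 and one other hydrogen, and it is bound to O6. O6 links the chain to the carbonyl carbon, which bears the amino group and a doubly bound oxygen. What is new on the right of the arrow? There are two molecules: ethane, where C9 now bears the former H2 as its third hydrogen, and a second product in which C2-O6 rises to a double bond. As drawn, O6 in that product bears a formal positive charge, and C2, with one hydrogen, bears a formal negative charge. At the saddle point, three of the four named atoms, C2, C9 and H2, form a ring, and O6 lies outside it. In this class one molecule passes through the saddle point; level, geometries and harmonic frequencies: B3LYP-D3(BJ)/def2-SVP; an ideal gas, 298.15 K, 1 atm; barriers count from the minimum at the reactant end of the path. Zero-point energy, thermal enthalpy and entropy all change on the way up; the first two changes, and minus the temperature times the third, make the electronic barrier a free energy of activation. -6.1 kcal/mol: that is the correction of this step, whose barrier is 90.5 kcal/mol in electronic energy and 84.4 kcal/mol in free energy. One molecule keeps its translation and nearly all its rotation: the entropy term alone comes to -1.1 kcal/mol. Counted over 199 of the class's steps, the correction has a median of -4.2 kcal/mol; the middle four fifths reach from -6.1 kcal/mol to -3.2 kcal/mol; the step told here lies at the lower end of that range. On a further step of the class take 4.2 kcal/mol off the electronic barrier and keep a margin of 1.9 kcal/mol: that held in at least four of five counted steps. The rule's answer for this step is 86.3 kcal/mol, the calculated barrier 84.4 kcal/mol; they part by 1.9 kcal/mol: inside the margin.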